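Every bond present at the start is present at the end, and each molecule is drawn alike on both sides of the step. The first case is compound P, `Clc1cc(Cl)[c:9](-[c:6]2[c:3](-[c:1]3[c:8]([Cl:10])cc(Cl)c[cH:12]3)[n+:4]([O-:5])o[n:11]2)[cH:7]c1`, in which C3-C1 joins a ring of carbon, nitrogen and oxygen atoms to a chlorinated benzene ring. The second is compound Q, `Cc1ccc(-c2nnc(C[CH2:19][c:16]3nn[c:17](-[c:20]4ccncc4)[n:13]3-[c:15]3[c:18](Cl)ccc[cH:21]3)o2)cc1`, in which N13-C15 joins a ring of carbon and nitrogen atoms to a chlorinated benzene ring. The step, each time, is a biaryl-type turn through the plane. Alike at the moving part is the benzene ring at one end of the axis; different is the atom at the other end, a carbon in compound P and a nitrogen in compound Q. Both energies and geometries were produced by the neural network potential OrbMol v2. Around C3-C1 of compound P, N4 bears an N-oxide oxygen, C6 bears an aryl ring, C8 bears a chlorine and C12 bears a hydrogen. The turn carries each flank of one ring past a flank of the other. At the saddle point N4 of compound P faces C12 and C6 faces C8. The angle between the two ring planes of compound P goes from about 55° at the start to 4° in the transition structure and to about 55° at the end. Contacts mark both edges of the passage. On the edge where N4 of compound P faces C12, the closest contact at the transition state is O5···H12 at 1.95 Å. On the edge where C6 of compound P faces C8, the closest contact at the saddle point is C9···Cl10 at 2.93 Å. The torsion angle N4-C3-C1-C8 of compound P is 177° in the transition structure. C3-C1 of compound P is 1.47 Å at the start, 1.49 Å in the transition structure and 1.47 Å at the end. The angle C6-C3-C1 of compound P goes from 133° at the start to 138° at the saddle point and to 132° at the end. C6-C9 of compound P turns as well on the way. The zero is the starting form, in gas-phase electronic energy. The passage costs a climb of 11.4 kcal/mol to the saddle point for compound P. A single starting conformer stands behind each barrier. The second minimum of compound P sits 1.3 kcal/mol above the first, which leaves a barrier of 10.1 kcal/mol for the way back of compound P. The potential approximates ωB97M-V/def2-TZVPD. The second framework extends further: a chain of methylene groups runs from C16 to a ring of carbon, nitrogen and oxygen atoms that carries a methyl-bearing benzene ring, and C20 belongs to a pyridine ring. Of the four atoms beside the axis of compound Q, C17 bears an aryl ring, C16 bears a methylene carbon, C21 bears a hydrogen and C18 bears a chlorine. At the saddle point C16 of compound Q faces C21 and C17 faces C18. The twist of one ring against the other of compound Q reads 9° in the transition structure, against about 70° at the start and about 85° at the end. On the edge where C16 of compound Q faces C21, the closest contact at the saddle point is H19···H21 at 1.72 Å. The group joined through C17-C20 of compound Q turns as well. One saddle point was computed in each molecule, and others may exist. The turn of this axis requires a 30.1 kcal/mol barrier for compound Q. The end minus the start of compound Q comes to 0.1 kcal/mol, and the two count as level. Compound Q has the higher barrier, 18.7 kcal/mol above that of compound P. The drawings part at the head atom of the axis, at the heterocycle and at its substituents. These are different molecules, so a gap in barrier need not come from the axis alone.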